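Bonds have to be made and broken in the reaction `[NH:6]=[CH2:5].CC(C)[CH:7]([NH2:8])[CH2:1]O>>O[CH2:1][CH2:5][NH2:6].[H]/[N:8]=[CH:7]/C(C)C`: C1-C5 forms, N6-H8 forms, C7-C1 breaks and N8-H8 breaks. This step is classed by the bonds that change in it: a carbon-carbon bond forms, a hydrogen-nitrogen bond forms, a carbon-carbon bond breaks, a hydrogen-nitrogen bond breaks, a carbon-nitrogen single bond becomes a double bond and a carbon-nitrogen double bond becomes a single bond; the other members are steps that start from two molecules, taken from a public data set and computed anew, that share this pattern. For the class it counts which bonds change and which of them share an atom, nothing else in the molecules; no member has more than 10 non-hydrogen atoms.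

One molecule is methanimine, the smallest imine: C5 carries two hydrogens and is double-bonded to N6, which carries one hydrogen. The other is an amino alcohol in which C7 carries a hydrogen, an isopropyl group, the amino nitrogen N8 and the carbon C1. C1 carries two hydrogens and the hydroxyl group, and N8 carries two hydrogens, H8 among them. C1 with its hydroxyl group passes from C7 to C5, and H8 passes from N8 to N6. C7-N8 rises to a double bond, and C5-N6 drops to a single bond. At the saddle point the reacting atoms C1, C5, N6, H8, N8 and C7 form a ring of six atoms. The new carbon-carbon bond gives an amino alcohol with a chain of two carbons, in which N6 now bears two hydrogens. The other product is the imine of isobutyraldehyde, with one hydrogen and the isopropyl group on C7 and one hydrogen on N8.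

Measured from the separated molecules, the two barriers share one level, B3LYP-D3(BJ)/def2-SVP in the gas phase, which also gave geometries and harmonic frequencies; in this class two molecules meet at the saddle point. To the electronic barrier is added the change in zero-point energy, the energy that a molecule's vibrations keep even at absolute zero. This step has an electronic barrier of 64.5 kcal/mol; with zero-point energy it stands at 62.9 kcal/mol: a correction of -1.6 kcal/mol. Four in five of 91 counted steps of the class show a correction from -3.0 kcal/mol to -0.1 kcal/mol, median -1.6 kcal/mol; this step's correction lies inside that range. To estimate a further step of this class, take 1.6 kcal/mol off its electronic barrier and expect to be within 1.5 kcal/mol, as for at least four in five counted steps. Checked on this step itself: 62.9 kcal/mol from the rule, 62.9 kcal/mol from the calculation, a distance of 0.0 kcal/mol, inside the margin. With the geometries unchanged, a better level, ωB97M-V/def2-TZVP, gives this step an electronic barrier of 77.9 kcal/mol.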